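Notes to self on this one. The forecaster could see the structures, the bonds that change, the level and the medium, and it could see no number from the calculation.

The step as drawn: `O=[N+]([O-])c1ccc(-c2cn[c:1]([N:2]=[N+:9]=[N-:5])[n:3]c2)cc1>>O=[N+]([O-])c1ccc(-c2cn[c:1]3[n:2][n:9][n:5][n:3]3c2)cc1`

The step drawn here, read from left to right, is an azide-tetrazole ring closure.

Reading the drawing: the azide arm runs out from C1 through N2 and N9 to the terminal nitrogen N5. N3 is the ring nitrogen bonded to C1, and the six-membered ring holds one further nitrogen. The nitrophenyl group stands on the ring carbon para to C1. N3-N5 forms and closes a five-membered ring through C1, N2, N9, N5 and N3, fused to the six-membered ring along C1-N3.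

The forecaster pictured the lone pair on N3 and the azide pi system reorganizing in one concerted motion. It reasoned that the barrier would depend on how readily N3 could donate into the azide terminus and on the cost of bending the azide. The forecaster argued that the second ring nitrogen and the nitrophenyl group would make N3 a weaker nucleophile, and that this would nudge the barrier upward. The forecaster thought that an electrophilic azide terminus and a preorganized geometry would pull the other way. Mild conditions for such closures were expected to keep the barrier moderate, and the forecaster settled on one figure from that balance. The new bond was expected to be partly formed at the transition state and still long against the final single bond. The azide should be noticeably bent there. The forecaster reasoned that the transition state would be central, because the reorganization would be concerted and the geometry would lie roughly midway between the two ends.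

Now the calculation. The level is ωB97M-V/def2-TZVP//B3LYP-D3(BJ)/def2-SVP in the gas phase and the energies are given in electronic energy, unless something else is named; a barrier is counted from the minimum at the reactant end of the path.

The climb comes out as a 24.5 kcal/mol barrier in electronic energy above the minimum at the reactant end of the path at ωB97M-V/def2-TZVP//B3LYP-D3(BJ)/def2-SVP in the gas phase. The blind forecast of 20.0 kcal/mol for the barrier in electronic energy above the minimum at the reactant end of the path at ωB97M-V/def2-TZVP//B3LYP-D3(BJ)/def2-SVP in the gas phase came out 4.5 kcal/mol too low.

Closing the ring comes with a reaction energy of 1.9 kcal/mol in electronic energy between the minima at the two ends of the path at ωB97M-V/def2-TZVP//B3LYP-D3(BJ)/def2-SVP in the gas phase.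

Next, the geometry of the new bond. The optimised structure has N3-N5 at 1.93 Å at the transition state. The forecast of 2.00 Å for N3-N5 came out 0.07 Å too long, which counts as a hit. The closed ring has N3-N5 at 1.35 Å at the product end of the path.

Then the electrons. Bond orders are Wiberg bond orders in the IAO basis and charges are IAO charges, at B3LYP-D3(BJ)/def2-SVP. The two atoms that meet carry -0.32 e on N3 at the reactant end of the path and -0.11 e on N5. At the saddle point the calculation has -0.19 e on N3 at the transition state and -0.05 e on N5.

The three bonds worth noting come as N3-N5 with a bond order of 0.48, C1-N2 with a bond order of 1.23 and N9-N5 with a bond order of 2.08. N3-N5 has made 40% of its change in bond order. The path has a single stage.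

As to where the saddle point sits along the path, the blind forecast that the transition state would be central does not hold: this is an early transition state.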